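`CC[N:4]=[N+:3]=[N-:7].C[C:1]#[C:5]c1ccoc1`

Question: what does exchanging the group on C5 do to the barrier and to the transition state when ethyl azide adds to a methyl-substituted alkyne?

The single change is that group. The 3-furyl member carries a five-membered ring with one oxygen, drawn here in its reaction `CC[N:4]=[N+:3]=[N-:7].C[C:1]#[C:5]c1ccoc1>>CC[n:4]1[n:3][n:7][c:1](C)[c:5]1-c1ccoc1`. The 1,3-dioxolan-2-yl member carries a saturated five-membered ring with two oxygens, bound through the carbon between them, in `CC[N:4]=[N+:3]=[N-:7].C[C:1]#[C:5]C1OCCO1>>CC[n:4]1[n:3][n:7][c:1](C)[c:5]1C1OCCO1`.

Reading the structures, N4-C5 forms and N7-C1 forms. The varied group therefore sits directly on an atom that gains a bond, while C1 carries the methyl group and N4 the ethyl group in both members. Three things are open. How far does the barrier move with this group? How do the two new bonds stand against each other at each transition state? Where does each step end?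

The level is ωB97M-V/def2-TZVP//B3LYP-D3(BJ)/def2-SVP in the gas phase, the energies are given in electronic energy and a barrier is counted from the complex of the two partners, unless something else is named. For the barrier, going from the 3-furyl member to the 1,3-dioxolan-2-yl member lowers the barrier in electronic energy above the complex of the two partners at ωB97M-V/def2-TZVP//B3LYP-D3(BJ)/def2-SVP in the gas phase by 2.7 kcal/mol, from 25.6 kcal/mol to 22.9 kcal/mol.

Now the transition states, where the reacting atoms N4, N3, N7, C1 and C5 form a ring of five atoms. The varied group stands on C5. The bond to ask about next is N4-C5, then its partner N7-C1. Bond orders are Wiberg bond orders in the IAO basis, at B3LYP-D3(BJ)/def2-SVP. N7-C1 and N4-C5 are about equally far along at the transition state of the 3-furyl member, and at the transition state of the 1,3-dioxolan-2-yl member, N7-C1 and N4-C5 are about equally far along. Set side by side, the two members are about the same in the mean share of their change in bond order that the two forming bonds have made, the share of its change in bond order that N4-C5 has made, the share of its change in bond order that N7-C1 has made and the synchronicity, all at the transition state. And the position of these saddle points on the path? The transition state is early in both members.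

Both products contain a five-membered ring of three nitrogens and two carbons, with the varied group on C5. At the end of the step, the reaction energy in electronic energy between the minima at the two ends of the path at ωB97M-V/def2-TZVP//B3LYP-D3(BJ)/def2-SVP in the gas phase for the 3-furyl member, -67.5 kcal/mol, is higher than that for the 1,3-dioxolan-2-yl member, -70.8 kcal/mol.

What are the two barriers at the level of the geometries? The 3-furyl member has a barrier of 22.3 kcal/mol in electronic energy above the complex of the two partners at B3LYP-D3(BJ)/def2-SVP in the gas phase for the 3-furyl member. The 1,3-dioxolan-2-yl member has a barrier of 19.6 kcal/mol in electronic energy above the complex of the two partners at B3LYP-D3(BJ)/def2-SVP in the gas phase for the 1,3-dioxolan-2-yl member.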